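On seeing `COC(=O)[C:2]([C:7](C)=[CH2:4])=[CH2:3].FC[CH:8]=[O:5]>>COC(=O)[C:2]1=[C:7](C)[CH2:4][O:5][C@H:8](CF)[CH2:3]1`, the forecaster thought that the two new bonds should form to very different degrees. The step drawn here, read from left to right, is a hetero-Diels-Alder reaction of a diene with a heterodienophile. Partner A is `[CH2:4]=[C:7](C)[C:2](=[CH2:3])C(=O)OC`, which bears C2, C3, C4 and C7, and partner B is `[O:5]=[CH:8]CF`, which bears O5 and C8.

Let us read the drawing slowly before we go back to that thought. In partner A the ester group stands on C2 and the methyl group stands on C7, and C3 and C4 are the two methylene ends. Partner B carries a fluoromethyl group on its carbonyl carbon C8, and the carbonyl oxygen is O5. Two bonds form, C3-C8 and C4-O5, and the product holds a six-membered ring that runs through C2, C3, C8, O5, C4 and C7. In the same step C2-C7 rises to a double bond, while C3-C2, C7-C4 and C8-O5 each drop to a single bond.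

Now the forecaster's reasoning, at the board, in its own order. The forecaster mistook C3 for the more nucleophilic end of partner A, though the ester on C2 makes C3 the electrophilic end. It argued that the fluoromethyl group would make C8 a stronger electrophile. On the forecaster's premises, C3-C8 should therefore be well advanced at the saddle point, and short. Oxygen was thought to be a poor partner for the methyl-bearing end, and C4-O5 was expected to stay long. The forecaster concluded that one bond well formed and the other barely started would put the saddle point near the middle of the path. On the height of the climb, uncatalysed additions of aldehydes were thought to be demanding. The forecaster judged that the fluorine should lower the carbonyl energy, and that the ester should be no strong mismatch for the aldehyde.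

That is the forecast, and we can now go through the calculation one question at a time. What does the path look like as a whole? The path has a single stage. We go to the saddle point and take the carbon-carbon bond to begin with. The optimised structure has C3-C8 at 2.03 Å at the transition state. The forecast of 2.05 Å for C3-C8 proved 0.02 Å too long, which counts as a hit. Across the ring, the carbon-oxygen contact comes in with C4-O5 at 2.10 Å. The forecast of 2.50 Å for C4-O5 proved 0.40 Å too long. In the finished ring we read C3-C8 at 1.52 Å at the product end of the path and C4-O5 at 1.40 Å.

Lengths alone leave open how far each bond has come, so we need a measure of that. For this, the bond orders are of Wiberg's kind, in the IAO basis and the charges are IAO charges, at B3LYP-D3(BJ)/def2-SVP. On that measure the saddle point carries C3-C8 with a bond order of 0.45 at the transition state and C4-O5 with a bond order of 0.32. C3-C8 has made 45% of its change in bond order, and C4-O5 has made 32% of its change in bond order. On average the two forming bonds stand at 39% of their change in bond order. The two bonds share a synchronicity of 0.83 at the transition state. The blind forecast that the transition state would be central does not hold: the saddle point is early.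

The bonds of the old skeleton are on the board too, with C2-C7 with a bond order of 1.32 at the transition state and C3-C2 with a bond order of 1.39. The remaining two stand at C7-C4 with a bond order of 1.48 and C8-O5 with a bond order of 1.46.

Which way does electron density travel between the partners? We begin with the separated molecules and their frontier orbitals, where we find the HOMO of partner A at -6.8 eV at B3LYP-D3(BJ)/def2-SVP and the LUMO of partner B at -1.3 eV at B3LYP-D3(BJ)/def2-SVP. The gap from the HOMO of partner B to the LUMO of partner A at B3LYP-D3(BJ)/def2-SVP, 6.0 eV, is larger than the gap from the HOMO of partner A to the LUMO of partner B at B3LYP-D3(BJ)/def2-SVP, 5.4 eV. At the saddle point itself, partner A has given up 0.21 e of charge at the transition state, and partner B has taken up 0.21 e of charge at the transition state.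

Now we turn to energies: unless something else is named, barriers are counted from the separated molecules and given in electronic energy, in the gas phase, at PBE0-D3(BJ)/def2-TZVP//B3LYP-D3(BJ)/def2-SVP. This step's numbers are for its exo transition state. Over the whole step the calculation finds a reaction energy that comes to -38.4 kcal/mol in electronic energy between the separate, relaxed molecules of the two sides at PBE0-D3(BJ)/def2-TZVP//B3LYP-D3(BJ)/def2-SVP in the gas phase. How much is paid to reach the saddle point? Bending partner A takes 22.3 kcal/mol of electronic energy to distort partner A into its transition-state shape at B3LYP-D3(BJ)/def2-SVP in the gas phase. Partner B asks for 13.1 kcal/mol of electronic energy to distort partner B into its transition-state shape at B3LYP-D3(BJ)/def2-SVP in the gas phase. Against these bills stands an electronic interaction energy of -19.3 kcal/mol between the two distorted partners at the transition state at B3LYP-D3(BJ)/def2-SVP in the gas phase. The 22.3 kcal/mol of electronic energy to distort partner A, the 13.1 kcal/mol of electronic energy to distort partner B and the electronic interaction energy of -19.3 kcal/mol between them add up to the barrier of 16.1 kcal/mol in electronic energy above the separated molecules at B3LYP-D3(BJ)/def2-SVP in the gas phase. The climb itself comes out as a barrier of 17.7 kcal/mol in electronic energy above the separated molecules at PBE0-D3(BJ)/def2-TZVP//B3LYP-D3(BJ)/def2-SVP in the gas phase. The blind forecast of 24.0 kcal/mol for the barrier in electronic energy above the separated molecules at PBE0-D3(BJ)/def2-TZVP//B3LYP-D3(BJ)/def2-SVP in the gas phase proved 6.3 kcal/mol too high.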